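Read off the structures in `c1cc(/[CH:5]=[CH:8]/[CH2:3][N:9]=[N+:4]=[N-:6])ccn1>>c1cc([C@@H:5]([N:6]=[N+:4]=[N-:9])[CH:8]=[CH2:3])ccn1`, the pyridine ring sits on C5, one carbon of the double bond C8-C5. The ring has six atoms, one of them nitrogen. That ring nitrogen stands opposite the ring carbon bonded to C5. In the reactant, C8 is joined to the methylene carbon C3, and C3 bears the azide group through N9, with N4 as its central nitrogen and N6 at its free end. On the product side, C5 carries both the pyridine ring and the azide group, now attached through N6, and C5 is drawn there as a stereocentre, while C3 has become the methylene end of a vinyl group.

As drawn, from left to right, this step is a [3,3]-sigmatropic shift of an allylic azide (Winstein rearrangement).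

The drawing marks out two bonds: N6-C5 forms and N9-C3 breaks. Between them, C3-C8 rises to a double bond and C8-C5 drops to a single bond. The three nitrogens keep their drawn form of two double bonds, with the formal positive charge on N4 in both structures, and the formal negative charge passes from N6 to N9. Read along the chain C5, C8, C3, N9, N4, N6, the new bond joins the two ends of the chain and the old one is cut at its centre.

What the drawing leaves open is the course of the path between these two structures: how high it climbs, where its transition state lies, and in what sequence the bonds move. For the path, the bond orders are of Wiberg's kind, in the IAO basis and the charges are IAO charges. Throughout, barriers are counted from the minimum at the reactant end of the path; unless something else is named they are given in electronic energy, in the gas phase, at B3LYP-D3(BJ)/def2-SVP.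

The two bonds to watch are N6-C5 and N9-C3. In the calculation, at 1% of the stretch of the path in which the bonds change the electronic energy at B3LYP-D3(BJ)/def2-SVP in the gas phase is 9.3 kcal/mol above the minimum at the reactant end of the path, with N6-C5 at 2.65 Å (bond order 0.04), N9-C3 at 1.54 Å (0.88).

Where does the transition state lie? The transition state lies at 52% of the stretch of the path in which the bonds change. The two forming and breaking bonds have made 54% of their change in bond order at the transition state, on average: by that measure (under 40% early, over 60% late) it is central; where it lies on the way, in per cent of the stretch, is another measure. Which of N9-C3 and N6-C5 has come further at that saddle point? N9-C3 is further along than N6-C5 at the transition state.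

How high is the barrier? The summit of the path stands at a 26.0 kcal/mol barrier in electronic energy above the minimum at the reactant end of the path at B3LYP-D3(BJ)/def2-SVP in the gas phase. Beside it stands a 28.4 kcal/mol barrier in electronic energy above the minimum at the reactant end of the path at ωB97M-V/def2-TZVP//B3LYP-D3(BJ)/def2-SVP in the gas phase.

Do N9-C3 and N6-C5 change together or one after the other? Along the path N9-C3 changes before N6-C5. N9-C3 is half changed at 37% of the stretch of the path in which the bonds change, and N6-C5 is half changed at 62% of that stretch. The path has a single stage.

The same two bonds, N6-C5 and N9-C3, can be read once more on the far side of the saddle point. Then at 97% of the stretch of the path in which the bonds change the electronic energy at B3LYP-D3(BJ)/def2-SVP in the gas phase is 12.8 kcal/mol above the minimum at the reactant end of the path, with N6-C5 at 1.55 Å (bond order 0.86), N9-C3 at 2.76 Å (0.03).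

The point at 97% of that stretch is not the path's end: its energy stands 8.7 kcal/mol above the minimum at the product end of the path. The step carries a reaction energy in electronic energy between the minima at the two ends of the path at B3LYP-D3(BJ)/def2-SVP in the gas phase that comes to 4.1 kcal/mol.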